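Which bonds have to be made and broken in `COc1ccc([C:7]2=[CH:6][CH2:9][O:4][C:2](=O)[C@@H:8]2C)cc1>>COc1ccc(/[C:7]([CH:6]=[CH2:9])=[CH:8]/C)cc1.O=[C:2]=[O:4]`, and how high is the barrier of this step?

Two bonds have to break, C8-C2 and C9-O4, and no pair of atoms that is unbonded in the reactant ends up bonded.

As drawn, from left to right, this step is a retro-hetero-Diels-Alder loss of carbon dioxide from a 3,6-dihydro-2-pyranone to a diene.

Take the reactant atom by atom. It is a six-membered ring ester, closed through C7, C6, C9, O4, C2 and C8. C7 and C6 are joined by the one carbon-carbon double bond of this ring. C7 carries a benzene ring with a methoxy group at the position opposite C7, and C6 carries one hydrogen. C9 is a methylene group bonded to the ring oxygen O4. O4 is bonded to the carbonyl carbon C2, whose other oxygen is the unlabelled carbonyl oxygen. C8 stands between C2 and C7 and is a stereocentre bearing one hydrogen and a methyl group. No atom of the benzene ring or the methoxy group takes part in a bond change.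

Breaking C8-C2 and C9-O4 cuts the ring into two pieces. One piece is C2 with its two oxygens: O4-C2 rises to a double bond, which gives carbon dioxide. The other piece has the four-carbon backbone C8, C7, C6, C9. In it, C8-C7 rises to a double bond, C6-C9 rises to a double bond, and C7-C6 drops to a single bond. The new diene bears the aryl group on C7, and C9 is now a methylene end.

On geometries from B3LYP-D3(BJ)/def2-SVP throughout: electronic energies in the gas phase, with barriers from the reactant at its lowest located minimum.

Between B3LYP/def2-SVP and B3LYP-D3(BJ)/def2-SVP this step's barrier moves by -1.4 kcal/mol: from 42.4 kcal/mol to 41.0 kcal/mol.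

The class's own record, 476 steps computed alike: a median move of -1.0 kcal/mol, eight of ten from -1.7 kcal/mol to -0.1 kcal/mol: this step lies inside that span.

Add the class's median to a barrier at B3LYP/def2-SVP: in eight of ten or more of these steps the sum lay within 0.9 kcal/mol of the barrier at B3LYP-D3(BJ)/def2-SVP; on a next step of the class allow for as much.

This step's own sum, 41.4 kcal/mol, misses its barrier at B3LYP-D3(BJ)/def2-SVP by 0.4 kcal/mol: within the allowance.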